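Take the step as drawn, and look at which groups sit on or next to the reacting atoms: `C1CC1[C:2]#[N+:6][O-:9].C[C:7](F)=[CH2:5]>>C[C@:7]1(F)[C:2](C2CC2)=[N:6][O:9][CH2:5]1`. As drawn, from left to right, this step is a 1,3-dipolar cycloaddition of a nitrile oxide to an alkene.

What do you see on the left? The molecule `[O-:9][N+:6]#[C:2]C1CC1` is the nitrile oxide: a cyclopropyl group stands on C2, C2 is triple-bonded to N6, N6 carries the formal plus charge and O9 carries the formal minus charge. The other molecule, `[CH2:5]=[C:7](C)F`, is the alkene, with three carbons and one fluorine: C7 bears the fluorine and a methyl group, and C5 is a methylene end. And on the right? You find one neutral molecule, `C[C@@:7]1(F)[CH2:5][O:9][N:6]=[C:2]1C1CC1`, with a five-membered ring made of C2, N6, O9, C5 and C7. Which bonds are new? C2-C7 forms, and O9-C5 forms. Which are gone? No bond breaks outright: C2-N6 drops to a double bond, and C7-C5 drops to a single bond. What stands at C7 in the product? You count four different groups: the fluorine, the methyl group, C2 and C5, and the drawing gives this centre one configuration. The ring oxygen O9 now has C5 as its carbon neighbour, and the cyclopropyl-bearing C2 has C7 as its neighbour.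

The comparison is of electronic energies in the gas phase; the geometries come from B3LYP-D3(BJ)/def2-SVP and stay the same at both levels; a reaction energy is the difference between the separate, relaxed molecules of the two sides. The reaction energy of this step is -40.2 kcal/mol at B3LYP-D3(BJ)/def2-SVP, -36.0 kcal/mol at B3LYP-D3(BJ)/def2-TZVP; that is a shift of +4.2 kcal/mol. For this class (1,539 counted steps), the median shift is +4.4 kcal/mol and eight of ten fall between +3.3 kcal/mol and +5.6 kcal/mol; this step is among those counted and lies inside that span. For a further step in this class, add 4.4 kcal/mol to its reaction energy at B3LYP-D3(BJ)/def2-SVP to estimate the one at B3LYP-D3(BJ)/def2-TZVP, allowing 1.2 kcal/mol, as far as that span reaches from the median; the margin tells how well the one level can stand in for the other in this class, not how accurate either is. On this step: -40.2 kcal/mol plus 4.4 kcal/mol gives -35.8 kcal/mol, against -36.0 kcal/mol at B3LYP-D3(BJ)/def2-TZVP; the two values lie 0.2 kcal/mol apart, inside the margin. This step's reaction energy is better taken from ωB97M-V/def2-TZVP, which on the same geometries gives -46.8 kcal/mol.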